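`C[C:4](=[O:3])[CH:5]=[C:2]=[O:7].C[C:8](CC(F)(F)F)=[O:9]`

The forecaster thought first of the four-atom chain that runs from O3 through C4 and C5 to C2. The step in view is drawn as `C[C:4](=[O:3])[CH:5]=[C:2]=[O:7].C[C:8](CC(F)(F)F)=[O:9]>>C[C:4]1=[CH:5][C:2](=[O:7])[O:9][C@:8](C)(CC(F)(F)F)[O:3]1`. As drawn, from left to right, this step is a [4+2] cycloaddition of an alpha-oxoketene with a carbonyl compound to a 1,3-dioxin-4-one. Partner A is `C[C:4](=[O:3])[CH:5]=[C:2]=[O:7]`, which bears C2, O3, C4, C5 and O7, and partner B is `C[C:8](=[O:9])CC(F)(F)F`, which bears C8 and O9.

Read from the drawing, C2 is the central carbon of the ketene unit, doubly bonded to both C5 and O7. C5 carries one hydrogen and is joined to C4, which bears a methyl group and is doubly bonded to O3. In partner B, C8 is doubly bonded to O9 and bears a methyl group and a methylene that leads to the trifluoromethyl group. Two bonds form, O3-C8 and C2-O9. The product as drawn holds a six-membered ring with two oxygen atoms. In that ring C4-C5 rises to a double bond, while O3-C4, C5-C2 and C8-O9 each drop to a single bond. C8 ends up bonded to both O3 and O9, beside its methyl group and its methylene.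

The forecaster judged the two new bonds to be very unequal in character. It reasoned that the two cumulated double bonds made C2 strongly electrophilic. The lone pair of O9 should therefore reach toward C2 well before the second bond develops. The forecaster thought that O3 was a weak nucleophile and C8 only a modest electrophile. O3-C8 was expected to stay far behind. At the saddle point one would expect C2-O9 to be short and O3-C8 to be still long.

The forecaster reasoned that the trifluoromethyl group would pull electron density from the ketone. That pull should weaken O9 as a donor toward C2 and so raise the barrier over that of a plain dialkyl ketone. A slightly more electrophilic C8 should help the lagging bond only a little. The forecaster judged ketones to be poorer partners than aldehydes in any case. The forecaster concluded with one figure for the barrier. For the shape of the saddle point, the forecaster pictured one bond advanced and the other hardly begun. It concluded that the transition state would be central overall.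

Turning to the calculation, barriers are counted from the separated molecules; unless something else is named they are given in electronic energy, in the gas phase, at ωB97M-V/def2-TZVP//B3LYP-D3(BJ)/def2-SVP. The step as a whole comes to a reaction energy of -29.7 kcal/mol in electronic energy between the separate, relaxed molecules of the two sides at ωB97M-V/def2-TZVP//B3LYP-D3(BJ)/def2-SVP in the gas phase. The path to the saddle point carries a 3.2 kcal/mol barrier in electronic energy above the separated molecules at ωB97M-V/def2-TZVP//B3LYP-D3(BJ)/def2-SVP in the gas phase. The blind forecast of 24.0 kcal/mol for the barrier in electronic energy above the separated molecules at ωB97M-V/def2-TZVP//B3LYP-D3(BJ)/def2-SVP in the gas phase lies 20.8 kcal/mol over the calculated value.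

The geometry of the saddle point comes next. The optimised structure has O3-C8 measuring 2.22 Å at the transition state. The forecast of 2.40 Å for O3-C8 is 0.18 Å longer than the calculated value. Across the other new contact stands C2-O9 measuring 1.99 Å. The forecast of 1.75 Å for C2-O9 is 0.24 Å shorter than the calculated value.

On the cost of reshaping each partner, the electronic distortion energy of partner B at B3LYP-D3(BJ)/def2-SVP in the gas phase, 3.6 kcal/mol, is smaller than that of partner A, 14.2 kcal/mol. The reshaped partners meet with an electronic interaction energy of -20.8 kcal/mol between the two distorted partners at the transition state at B3LYP-D3(BJ)/def2-SVP in the gas phase. On the frontier orbitals of the two partners, the gap from the HOMO of partner A to the LUMO of partner B at B3LYP-D3(BJ)/def2-SVP, 6.1 eV, is larger than the gap from the HOMO of partner B to the LUMO of partner A at B3LYP-D3(BJ)/def2-SVP, 5.7 eV.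

For the extent of change in each bond, by bond order is meant the Wiberg bond order in the IAO basis, by charge the IAO charge, at B3LYP-D3(BJ)/def2-SVP. The new contacts appear as O3-C8 with a bond order of 0.15 at the transition state and C2-O9 with a bond order of 0.27. Among the bonds already present, the calculation has C4-C5 with a bond order of 1.20, O3-C4 with a bond order of 1.63 and C5-C2 with a bond order of 1.44. The remaining two are C8-O9 with a bond order of 1.66 and C2-O7 with a bond order of 2.03. O3-C8 stands at 16% of its change in bond order, and C2-O9 stands at 27% of its change in bond order. On average the two forming bonds stand at 22% of their change in bond order. The optimised geometry also carries a synchronicity of 0.74 at the transition state. The blind forecast that the transition state would be central does not hold: the saddle point is early.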